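Which bonds are made and broken in `[N-:4]=[N+:7]=[O:2].CN(C)C(=O)[CH:6]=[C:9](C)C>>CN(C)C(=O)[C@H:6]1[N:4]=[N:7][O:2][C:9]1(C)C`, and what barrier does this step have? As drawn, from left to right, this step is a 1,3-dipolar cycloaddition of nitrous oxide to an alkene.

Two bonds have to be made, O2-C9 and N4-C6, and no bond is broken outright: O2-N7 drops to a single bond, and C9-C6 drops to a single bond. Nitrous oxide, `[N-:4]=[N+:7]=[O:2]`, is a chain of three atoms with N7 in the middle, N4 at one end and O2 at the other. N7 carries a formal positive charge, N4 carries a formal negative charge, and N7 is drawn with a double bond to each neighbour. The alkene, `C[C:9](C)=[CH:6]C(=O)N(C)C`, is also an amide. C6 and C9 are the two ends of its double bond: C6 carries one hydrogen and the dimethylamide group, joined through the carbonyl carbon, and C9 carries two methyl groups. The product, `CN(C)C(=O)[C@H:6]1[N:4]=[N:7][O:2][C:9]1(C)C`, holds a new five-membered ring of C6, N4, N7, O2 and C9, and its formal charges are gone. C6 now bears N4 beside its hydrogen and the amide group, and C9 bears O2 beside its two methyl groups.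

In this class two molecules meet at the saddle point; its barriers here are measured from the separated molecules, at B3LYP-D3(BJ)/def2-SVP, gas phase, on that level's own geometries and harmonic frequencies. Vibrations keep half a quantum each even at absolute zero: the zero-point energy; its change on the way to the saddle point goes into the barrier. With zero-point energy the barrier of this step reads 23.6 kcal/mol, in electronic energy 22.6 kcal/mol: they differ by the correction, +1.0 kcal/mol. Four in five of 284 counted steps of the class show a correction from +0.7 kcal/mol to +1.2 kcal/mol, median +1.0 kcal/mol; this step's correction lies inside that range. A margin of 0.3 kcal/mol around the electronic barrier plus 1.0 kcal/mol took in at least four in five of these steps: keep it for a further step. For this step the sum is 23.6 kcal/mol, the computed barrier 23.6 kcal/mol: a gap of 0.0 kcal/mol, inside the margin.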